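A: Take the reacting atoms in `COC(OC)[C:1]1=[C:5](C)[C@H:3]2CC[C@@H:2]1[C:8]2=[O:9]>>COC(OC)[C:1]1=[CH:2]CC[CH:3]=[C:5]1C.[C-:8]#[O+:9]`. C8 is a carbonyl carbon, bonded to O9 and bridging C2 and C3, and each of those two bridgehead carbons carries one hydrogen. Beside them stand C1 and C5, the two ends of a ring double bond: C1, joined to C2, bears the dimethoxymethyl group, and C5, joined to C3, bears the methyl group. A bridge of two methylene carbons links C2 and C3 on the other side.

B: What has to change to reach the right-hand side?

A: C3-C8 breaks and C2-C8 breaks. Carbon monoxide leaves. C3-C5 rises to a double bond, C1-C2 rises to a double bond, C8-O9 rises to a triple bond, and C5-C1 drops to a single bond. The six-membered ring stays in the product.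

A: The step drawn here, read from left to right, is a cheletropic loss of carbon monoxide from a cyclic ketone to a diene.

B: How high does the saddle point stand? From which zero is that height counted? And what happens to the number when the energy method or the surroundings change?

A: Start with the convention. The setting, unless another is named: electronic energy, ωB97M-V/def2-TZVP//B3LYP-D3(BJ)/def2-SVP, the gas phase, with a barrier measured from the reactant at its lowest located minimum. The calculation finds a barrier that comes to 40.1 kcal/mol above the reactant at its lowest located minimum, in electronic energy at ωB97M-V/def2-TZVP//B3LYP-D3(BJ)/def2-SVP in the gas phase.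

B: The path itself has an end on the reactant side. What does the count from there give?

A: That starting point gives a barrier that comes to 40.1 kcal/mol above the minimum at the reactant end of the path, in electronic energy at ωB97M-V/def2-TZVP//B3LYP-D3(BJ)/def2-SVP in the gas phase.

B: Now the method. What do other levels make of the same saddle point?

A: Level after level on the same structures (the saddle point and the minima on both sides, from B3LYP-D3(BJ)/def2-SVP), the barrier in electronic energy above the reactant at its lowest located minimum in the gas phase reads 35.7 kcal/mol at B3LYP-D3(BJ)/def2-SVP, 37.0 kcal/mol at M06-2X/def2-TZVP, 41.3 kcal/mol at PBE0-D3(BJ)/def2-TZVP and 40.1 kcal/mol at ωB97M-V/def2-TZVP.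

B: Set against the level that produced the geometries?

A: In electronic energy in the gas phase, the change from B3LYP-D3(BJ)/def2-SVP to M06-2X/def2-TZVP//B3LYP-D3(BJ)/def2-SVP raises the barrier, counted from the reactant at its lowest located minimum, by 1.3 kcal/mol.

B: And the next level along?

A: In electronic energy in the gas phase, the change from B3LYP-D3(BJ)/def2-SVP to PBE0-D3(BJ)/def2-TZVP//B3LYP-D3(BJ)/def2-SVP raises the barrier, counted from the reactant at its lowest located minimum, by 5.6 kcal/mol.

B: What about a continuum around the molecule?

A: At B3LYP-D3(BJ)/def2-SVP, in electronic energy, a conductor-like polarizable continuum model of toluene in place of the gas phase raises the barrier, counted from the reactant at its lowest located minimum, by 1.3 kcal/mol.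

B: The second model of that medium?

A: At B3LYP-D3(BJ)/def2-SVP, in electronic energy, the SMD (solvation model based on density) continuum model of toluene in place of the gas phase raises the barrier, counted from the reactant at its lowest located minimum, by 2.3 kcal/mol.

B: Now the other medium.

A: At B3LYP-D3(BJ)/def2-SVP, in electronic energy, a conductor-like polarizable continuum model of acetonitrile in place of the gas phase raises the barrier, counted from the reactant at its lowest located minimum, by 2.4 kcal/mol.

B: And its second model?

A: At B3LYP-D3(BJ)/def2-SVP, in electronic energy, the SMD (solvation model based on density) continuum model of acetonitrile in place of the gas phase raises the barrier, counted from the reactant at its lowest located minimum, by 3.1 kcal/mol.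

B: Where does the step lead?

A: The step shows an 8.9 kcal/mol reaction energy between the minima at the two ends of the path, in electronic energy at B3LYP-D3(BJ)/def2-SVP in the gas phase. It also shows a 7.4 kcal/mol reaction energy between the minima at the two ends of the path, in electronic energy at ωB97M-V/def2-TZVP//B3LYP-D3(BJ)/def2-SVP in the gas phase.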